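At the reactant end of the path, before any bond has started to change, there are two separate molecules. The reaction as drawn is `C[C:4](=[O:3])[C:7](C1CCC1)=[C:5]=[O:10].C[C:2]#[CH:8]>>C[c:4]1[o:3][cH:8][c:2](C)[c:5](=[O:10])[c:7]1C1CCC1`. As drawn, from left to right, this step is a [4+2] cycloaddition of an alpha-oxoketene with an alkyne to a 4H-pyran-4-one. The ketene partner `C[C:4](=[O:3])[C:7](C1CCC1)=[C:5]=[O:10]` is built around C7. This carbon is doubly bonded to the ketene carbon C5, singly bonded to the acetyl carbon C4, and it bears a cyclobutyl group. C5 has only two neighbours, C7 and O10. The acetyl carbon C4 bears a methyl group and the carbonyl oxygen O3. The chain O3, C4, C7, C5 therefore runs over four atoms, with a double bond at each end: O3-C4 and C7-C5. The alkyne `C[C:2]#[CH:8]` is propyne. Its terminal carbon C8 bears a hydrogen, its inner carbon C2 bears a methyl group, and C8-C2 is the triple bond. Neither reactant carries a formal charge.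

Two bonds form, both between the partners. O3-C8 joins the carbonyl oxygen to the terminal alkyne carbon, and C5-C2 joins the ketene carbon to the methyl-bearing alkyne carbon. Each new bond thus starts from one end of the chain O3, C4, C7, C5. In the same step, O3-C4 drops to a single bond, C7-C5 drops to a single bond, and C4-C7 rises to a double bond. The triple bond C8-C2 becomes a double bond. C5-O10 is drawn as a carbon-oxygen double bond on both sides of the arrow.

The product `C[c:4]1[o:3][cH:8][c:2](C)[c:5](=[O:10])[c:7]1C1CCC1` contains a six-membered ring. Its atoms run O3, C8, C2, C5, C7, C4 and back to O3. O3 is the ring oxygen, with C8 and C4 as its neighbours, and C5 holds O10 as the ring ketone. C8 keeps its hydrogen, so the carbon next to O3 on that side bears no other group. The methyl group on C2 stands next to C5. The cyclobutyl group stays on C7, between C5 and C4, and the methyl group on C4 stands on the neighbouring ring carbon. A bond's progress is the share made of its change in Wiberg bond order from end to end of the path; the energies, electronic, in the gas phase, at B3LYP-D3(BJ)/def2-SVP, count from the complex of the two partners. 23.2 kcal/mol up to the saddle point, -59.4 kcal/mol from end to end of the path. The saddle point in numbers: O3-C8 2.18 Å (bond order 0.20) and C5-C2 2.07 Å (bond order 0.34). On the mean the two forming bonds have come 25% of their way at the saddle point; the 244 steps of its class computed alike show a median of 24%, eight of ten between 15% and 27%: this step lies inside that span. Up to a reaction energy of -58.4 kcal/mol, their median, these steps make up the more downhill half, with saddle points at a median of 23%; the other half at 25%: in this class the bonds have come less far at the saddle points of the more downhill steps; this step is of the more downhill half. Three classes computed alike, in the order of their median reaction energies, each with that median and with the median of how far the bonds have come at its saddle points: this step's own class, 244 steps: -58.4 kcal/mol, 24%; 118 steps of the kind a six-electron ring closure of a dienylketene to a cyclohexa-2,4-dienone: -28.6 kcal/mol, 27%; 182 steps of the kind a loss of carbon monoxide from a pyrrole-2,3-dione to an imidoylketene: +37.8 kcal/mol, 74%. In 0 of every 100 steps of this step's class the bond that stands in O3-C8's place is further along at the saddle point than the one in C5-C2's, in 67 the other way round; in 33 the two are level or no call can be made; for this step no call can be made. Eight of ten or more of the steps of this step's class keep within 9 points of its median; allow for as much on a next step of the class; less far the more downhill that next step is. At the more reliable ωB97M-V/def2-TZVP the median reaction energy for the loss of carbon monoxide from a pyrrole-2,3-dione to an imidoylketene would be about +29 kcal/mol in place of +37.8 kcal/mol.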